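Notes to self on the allenyl cyclopropene, starting at the reactant end of the path, where every bond is still as drawn. The reactant is `C=[C:1]=[C:8](C)[C:7]1(C)C=[CH:9]1`. Reading it off: C7 is a ring carbon of a three-membered ring and carries a methyl group; its two ring neighbours are joined by a double bond, and one of them is C9. Outside the ring, C7 is bonded to C8, which carries the other methyl group. C8 is doubly bonded to C1, and C1 is doubly bonded again to a terminal methylene carbon, so C1 is the central carbon of an allene.

The product is `C=[C:1]1[C:8](C)=[C:7](C)C=[CH:9]1`. Here C1, C8, C7, the unlabelled ring carbon and C9 make up a five-membered ring, and the methylene group hangs off C1 as an exocyclic double bond. Comparing the two drawings gives the bookkeeping. C9-C1 forms. C7-C9 breaks, which opens the three-membered ring. C7-C8 rises to a double bond. C8-C1 drops to a single bond. The four reacting atoms C1, C8, C7 and C9 form a ring of four atoms at the transition state.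

Questions to carry along the path. Where in the stretch of bond changes does the transition state lie? At that place, which of C7-C9 and C9-C1 has come further? Does the path run in one go or with a stop on the way? How high is the barrier?

Conventions, so I do not trip over them when rereading: the bond orders are of Wiberg's kind, in the IAO basis; and barriers are counted from the minimum at the reactant end of the path; unless something else is named they are given in electronic energy, in the gas phase, at B3LYP-D3(BJ)/def2-SVP.

Now walk. The thing to look at near the start of the stretch is the gap between C9 and the allene centre C1, set against the ring bond that C9 still has to C7. The calculation gives it like this: 4% into the stretch of the path in which the bonds change, the electronic energy at B3LYP-D3(BJ)/def2-SVP in the gas phase stands at 20.7 kcal/mol above the minimum at the reactant end of the path; C9-C1 is 2.61 Å long (bond order 0.04), C7-C9 is 1.68 Å long (0.85).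

Next, the top. According to the calculation, the transition state lies at 36% of the stretch of the path in which the bonds change, and judged by how far the bond changes have come, the transition state is early. On the two sigma bonds at that place, C7-C9 is further along than C9-C1 at the transition state. For my own tracking of each bond separately: C7-C9 is half changed at 38% of the stretch of the path in which the bonds change, and C9-C1 is half changed at 56% of that stretch. On the overall shape, the calculation says that the path runs in one stage.

The height comes out as a 39.3 kcal/mol barrier in electronic energy above the minimum at the reactant end of the path at B3LYP-D3(BJ)/def2-SVP in the gas phase. A single point on the same geometry gives a 42.6 kcal/mol barrier in electronic energy above the minimum at the reactant end of the path at ωB97M-V/def2-TZVP//B3LYP-D3(BJ)/def2-SVP in the gas phase.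

Past the top, the thing to check is what remains of the old three-membered ring and where C9 now stands relative to C1. On the product side the calculation shows that 74% into the stretch of the path in which the bonds change, the electronic energy at B3LYP-D3(BJ)/def2-SVP in the gas phase stands at 5.8 kcal/mol above the minimum at the reactant end of the path; C9-C1 is 2.06 Å long (bond order 0.80), C7-C9 is 2.21 Å long (0.07).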